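Two bonds have to break in `COC[C@@H:7]1[CH:1]=[CH:6][CH2:3][O:9][C:4]1=O`: C7-C4 and C3-O9. The molecule is a six-membered ring of C7, C1, C6, C3, O9 and C4, with a carbonyl oxygen on C4 and a methoxymethyl group on C7. None of the reacting atoms gains a new partner.

Four further bonds change their order. C7-C1 rises to a double bond, C6-C3 rises to a double bond, and O9-C4 rises to a double bond, while C1-C6 drops to a single bond. What leaves the ring is `O=[C:4]=[O:9]`, carrying C4 and O9, and what remains is the diene `[CH2:3]=[CH:6]/[CH:1]=[CH:7]\COC`, with its chain running from C7 to C3.

The saddle point of this step, like the minima on both sides, was optimised at B3LYP-D3(BJ)/def2-SVP in the gas phase; each other level is a single-point energy at those structures. How high does that saddle point stand above the reactant? How far does the number differ from one level to the next? And what separates the two sides of the step? Throughout, the level is B3LYP-D3(BJ)/def2-SVP in the gas phase and the energies are given in electronic energy, unless something else is named; a barrier is counted from the reactant at its lowest located minimum.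

Begin with the differences, each taken from the level of the geometry. The first single point has another functional and another basis set: going from B3LYP-D3(BJ)/def2-SVP to M06-2X/6-31G(d)//B3LYP-D3(BJ)/def2-SVP, in electronic energy in the gas phase, raises the barrier, counted from the reactant at its lowest located minimum, by 8.1 kcal/mol. The second retains the basis set of the geometry's level and has a different functional: going from B3LYP-D3(BJ)/def2-SVP to ωB97X-D/def2-SVP//B3LYP-D3(BJ)/def2-SVP, in electronic energy in the gas phase, raises the barrier, counted from the reactant at its lowest located minimum, by 7.5 kcal/mol. The third has the functional of the second, with a different basis set: going from B3LYP-D3(BJ)/def2-SVP to ωB97X-D/def2-TZVP//B3LYP-D3(BJ)/def2-SVP, in electronic energy in the gas phase, raises the barrier, counted from the reactant at its lowest located minimum, by 4.2 kcal/mol.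

Each of these differences starts from the barrier at the level of the geometry. That barrier and the three others belong side by side, each with its level named. In the same sequence of levels, keeping the structures of the saddle point and of the minima on both sides as B3LYP-D3(BJ)/def2-SVP gave them, the barrier in electronic energy above the reactant at its lowest located minimum in the gas phase is 46.2 kcal/mol at B3LYP-D3(BJ)/def2-SVP, 54.3 kcal/mol at M06-2X/6-31G(d), 53.7 kcal/mol at ωB97X-D/def2-SVP and 50.4 kcal/mol at ωB97X-D/def2-TZVP.

The last open question concerns the two sides of the step: the ring on one, the diene and the departing molecule on the other. These figures count from the separate molecules, with the saddle point out of the reckoning. The calculation gives a reaction energy of 3.5 kcal/mol in electronic energy between the separate, relaxed molecules of the two sides at B3LYP-D3(BJ)/def2-SVP in the gas phase. With the next level comes a reaction energy of 9.2 kcal/mol in electronic energy between the separate, relaxed molecules of the two sides at M06-2X/6-31G(d)//B3LYP-D3(BJ)/def2-SVP in the gas phase. Next stands a reaction energy of 7.3 kcal/mol in electronic energy between the separate, relaxed molecules of the two sides at ωB97X-D/def2-SVP//B3LYP-D3(BJ)/def2-SVP in the gas phase, and the sequence ends with a reaction energy of 0.2 kcal/mol in electronic energy between the separate, relaxed molecules of the two sides at ωB97X-D/def2-TZVP//B3LYP-D3(BJ)/def2-SVP in the gas phase.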